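The reaction as drawn, `[N-:8]=[N+:9]=[O:6].CC(C)(C)[CH:3]=[C:5](C)C>>CC(C)(C)[C@H:3]1[O:6][N:9]=[N:8][C:5]1(C)C`, places a tert-butyl group and a hydrogen on C3 and two methyl groups on C5, the two carbons of the alkene. The step drawn here, read from left to right, is a 1,3-dipolar cycloaddition of nitrous oxide to an alkene. The left side holds two molecules. Nitrous oxide is an open chain of three atoms, O6, N9 and N8, with N9 in the middle; it is drawn with a positive formal charge on N9, a negative formal charge on N8, and a double bond from N9 to each end. The alkene has its double bond between C3 and C5, and no hydrogen stands on C5. The right side holds one molecule, a neutral ring of five atoms running C3, O6, N9, N8, C5 and back to C3, with a double bond joining the two nitrogens. Two bonds are new on the product side: O6-C3 forms at the oxygen end of the chain, and N8-C5 forms at its nitrogen end. C3-C5 drops to a single bond, and O6-N9 drops to a single bond. The formal charges on N8 and N9 are gone. In the ring, C3 is a stereocentre drawn with one configuration, and C5, with its two methyl groups, is none. The geometries come from B3LYP-D3(BJ)/def2-SVP and stay the same at both levels; by reaction energy is meant the difference between the separate, relaxed molecules of the two sides; the comparison is of electronic energies in the gas phase. From B3LYP-D3(BJ)/def2-SVP to ωB97M-V/def2-TZVP this step's reaction energy goes from -9.9 kcal/mol to -15.2 kcal/mol; that is a shift of -5.3 kcal/mol. Among the 152 steps counted for this class, shifts run from -6.2 kcal/mol to -3.9 kcal/mol in eight cases of ten, with a median of -5.0 kcal/mol; among those counted, this step lies inside that span. For a further step in this class, the class's rule gives that step's reaction energy at ωB97M-V/def2-TZVP as the one at B3LYP-D3(BJ)/def2-SVP less 5.0 kcal/mol, with a margin of 1.2 kcal/mol, that span's farthest reach from its median; such a margin covers the move from one level to the other and says nothing of the error left at the second. Worked on this step, -9.9 kcal/mol less 5.0 kcal/mol makes -14.9 kcal/mol; at ωB97M-V/def2-TZVP the calculation gives -15.2 kcal/mol; the difference, 0.3 kcal/mol, is inside the margin.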